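Which bonds change when the pyridone meets this charged adduct, and how large is the barrier?

Begin with the drawing: `CO[C@H]1CCC[C@H]2C1=C([C@@](OCC(F)(F)F)([O-:3])[NH+:5]1CCCC1)N1C(=O)[C@H]([C@@H](C)O)[C@@H]21.c1cc[nH:4][c:8](=[O:6])c1>>CO[C@H]1CCC[C@H]2C1=C([C@@](OCC(F)(F)F)([OH:3])[N:5]1CCCC1)N1C(=O)[C@H]([C@@H](C)O)[C@@H]21.c1cc[n:4][c:8]([OH:6])c1`. In the substrate, one tetrahedral carbon carries four neighbours: O3 with a formal negative charge, the oxygen of the trifluoroethoxy group, N5, and a carbon of a carbon-carbon double bond. N5 sits in a saturated ring, carries H5 and bears a formal positive charge. O3 and N5 therefore stand on the same carbon. In the pyridone, H4 sits on N4, and the neighbouring C8 bears O6 as a carbonyl oxygen. Two bonds form, O3-H4 and H5-O6, and two break, N5-H5 and N4-H4. In the product, O6 carries the former H5 and is singly bonded to C8.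

The step is a proton relay by way of 2-pyridone that turns a zwitterionic tetrahedral adduct into the neutral form.

What would the structures alone suggest? One would expect the two contacts between the partners to be short in the reactants, with little shifting of heavy atoms needed. The forecaster expected the cost to come mainly from compressing the cyclic array and from the demands of the tetrahedral carbon. The forecaster reasoned that O3 would be the strongest base present and would pull hardest on H4. It pictured H4 about centred between N4 and O3. It expected H5 to stay mostly attached to N5. Its contact with O6 should tighten as negative charge gathered on the pyridone.

Now turn to the calculated structures. The reactant side has N5-H5 at 1.05 Å at the reactant end of the path and an N4-H4 distance of 1.05 Å at the start of the path. For the same four bonds named above, the saddle point shows lengths of 1.16 Å for O3-H4 and 1.40 Å for H5-O6 and 1.13 Å for N5-H5 and 1.34 Å for N4-H4 at the saddle. The forecast of 1.25 Å for O3-H4 ended up 0.09 Å too long. For the contact between O6 and H5, the forecast of 1.50 Å for H5-O6 turned out 0.10 Å too long. The product side has O3-H4 at 0.99 Å at the product end of the path and an H5-O6 distance of 1.00 Å at the end of the path.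

Lengths are one measure; bond orders are another. Wiberg bond orders come from GFN2-xTB. Around H4, the saddle point has a bond order of 0.50 for O3-H4 in the transition state and a bond order of 0.36 for N4-H4. Around H5, the same structure has a bond order of 0.26 for H5-O6 and a bond order of 0.63 for N5-H5. The carbon-oxygen bond of the pyridone, drawn double in the reactant, stands at a bond order of 1.36 for O6-C8.

That leaves the height of the step. Both energies and geometries were obtained with a neural network potential, OrbMol v2. The scale is gas-phase electronic energy, from the minimum at the start of the path, unless said otherwise; at the start of the path the molecules form one complex. The climb comes out as a barrier of 4.9 kcal/mol. The blind forecast of 3.0 kcal/mol for the barrier came out 1.9 kcal/mol too low. The step closes with a reaction energy of -2.6 kcal/mol, from start to end of the path, the products staying together as one complex. The barrier belongs to a single initial conformer. The potential was built to copy ωB97M-V in def2-TZVPD. To agree with DFT on like steps, the energy of the saddle point was lowered by three tenths of a kcal/mol.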